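`[H]/N=[C:2]1\O[CH:7]=[C:5](N)[CH2:9]1`

Two sigma bonds carry this rearrangement: C2-C7 forms and C9-C2 breaks. The reactant `[H]/N=[C:2]1\O[CH:7]=[C:5](N)[CH2:9]1` is a five-membered ring made up of the ring oxygen, the imine carbon C2, the methylene carbon C9, the amino-bearing carbon C5 and the ring carbon C7, which is attached to the oxygen. In it C2 is joined to C9, and C5 is drawn with a double bond to C7. The product `[H]/N=[C:2]1\O[CH:7]1[C:5](N)=[CH2:9]` holds a three-membered ring of C2, the oxygen and C7, and C5 now stands outside that ring as part of a side chain on C7. The drawn structures show two accompanying shifts. C9-C5 rises to a double bond, so C9 ends as a terminal methylene group. C5-C7 drops to a single bond. In effect C2 migrates from one end of the three-carbon unit C9, C5, C7 to the other, and the reacting atoms C2, C9, C5 and C7 form a ring of four atoms at the transition state.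

Three questions are open. How high is the energy at successive points of the path? Where on the path does the transition state lie? How do the making of one bond and the breaking of the other relate to each other?

Conventions come in at this stage: barriers are counted from the minimum at the reactant end of the path; unless something else is named they are given in electronic energy, in the gas phase, at B3LYP-D3(BJ)/def2-SVP; the bond orders are of Wiberg's kind, in the IAO basis.

The path is followed from the reactant end, and the things to look at are the distance between C2 and C7 and the length of the bond that holds C2 to C9. In the calculation, at 3% of the stretch of the path in which the bonds change the electronic energy at B3LYP-D3(BJ)/def2-SVP in the gas phase is 34.4 kcal/mol above the minimum at the reactant end of the path, with C2-C7 at 2.06 Å (bond order 0.04), C9-C2 at 1.67 Å (0.90).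

The next matter is the location of the saddle point, and the computed path shows that the transition state lies at 59% of the stretch of the path in which the bonds change. As for the extent of bond change there, judged by how far the bond changes have come, the transition state is central. On the relation of the two sigma bonds, C2-C7 and C9-C2 are about equally far along at the transition state. Each bond also has its own midpoint: C2-C7 reaches half of its change at 54% of the stretch of the path in which the bonds change, and C9-C2 reaches half of its change at 54% of that stretch. Regarding the overall form of the profile, the path runs in one stage.

The same two distances are worth inspecting again at a point on the product side of the path. There, at 76% of the stretch of the path in which the bonds change the electronic energy at B3LYP-D3(BJ)/def2-SVP in the gas phase is 76.5 kcal/mol above the minimum at the reactant end of the path, with C2-C7 at 1.61 Å (bond order 0.78), C9-C2 at 2.21 Å (0.20).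

What remains is the height of the climb itself. The optimised saddle point corresponds to an 83.5 kcal/mol barrier in electronic energy above the minimum at the reactant end of the path at B3LYP-D3(BJ)/def2-SVP in the gas phase. A single-point evaluation on the same geometries yields an 84.2 kcal/mol barrier in electronic energy above the minimum at the reactant end of the path at ωB97M-V/def2-TZVP//B3LYP-D3(BJ)/def2-SVP in the gas phase.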